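Here is the reaction for today: `C/[N+:7]([O-:4])=[CH:5]/C1CC1.C[C:1]#[CH:3]>>C[N:7]1[O:4][C:1](C)=[CH:3][C@H:5]1C1CC1`. Start with the groups on the reacting atoms, and leave the product aside for a moment. What sits on the nitrone, the left-hand partner? N7 carries a methyl group and O4, and a double bond joins it to C5. C5 carries one hydrogen and a cyclopropyl group, a three-membered ring attached directly to that reacting carbon. In the drawing N7 bears a plus charge and O4 a minus charge. Now the other partner, propyne. Its triple bond runs between C1, which carries the methyl group, and C3, which carries the hydrogen.

What has to happen to get from these two to the product? Look at the right-hand side. The product is a five-membered ring, running N7, O4, C1, C3, C5 and back to N7. The nitrone supplies O4, N7 and C5, and propyne supplies C1 and C3. Which end of the alkyne goes where? Read it off the product: the methyl-bearing C1 is bonded to O4, and the hydrogen-bearing C3 is bonded to C5. So the methyl group on C1 stands beside the ring oxygen, and the cyclopropyl group stays on C5, next to N7. Two bonds form in this step, C5-C3 and O4-C1. C5-N7 drops to a single bond, and C3-C1 drops to a double bond, the one double bond of the product ring. The line between N7 and O4 is single on both sides as drawn. C5 carries four different groups in the product: hydrogen, cyclopropyl, N7 and C3. It is a stereocentre there, drawn with one definite configuration.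

At the saddle point the reacting atoms form a ring of five atoms. How high is that saddle point? Each number in a solvent rests on single points at the gas-phase geometries, in electronic energy at B3LYP-D3(BJ)/def2-SVP, and is set against the gas phase; the barrier is counted from the complex of the two partners; up to 0.5 kcal/mol counts as about the same. For this step the calculation gives a barrier of 17.9 kcal/mol in the gas phase. In acetonitrile the conductor-like model raises the barrier by 2.3 kcal/mol and SMD raises it by 1.9 kcal/mol. In toluene the conductor-like model raises the barrier by 1.3 kcal/mol and SMD raises it by 0.9 kcal/mol. Of the two solvents in the conductor-like model, acetonitrile gives the higher barrier, by 1.0 kcal/mol. By charge is meant the IAO charge. The labelled atoms are C1 and C3 of the alkyne and O4, C5 and N7 of the nitrone; C5-C3 and O4-C1 form at them, C5-N7 drops to a single bond and C3-C1 drops to a double bond. At the transition state the labelled atoms bear 0.19 e less charge, signs aside, than at the reactant end of the path. Take 100 steps computed alike whose labelled atoms bear over 0.10 e less charge, signs aside, at the transition state: acetonitrile in the conductor-like model lowers the barrier in 31 of them, leaves it about the same in 36 and raises it in 33; this step is among the 33 with the higher barrier; in SMD acetonitrile raises this step's barrier.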